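Which bonds have to be made and broken on the way from left to right? Here is the step as drawn: `O=[C:7]=[CH:3]/[CH:1]=[C:2](/c1ccc(F)cc1)[CH:6]=[CH2:8]>>O=[C:7]1[CH2:8][CH:6]=[C:2](c2ccc(F)cc2)[CH:1]=[CH:3]1`. As drawn, from left to right, this step is a six-electron ring closure of a dienylketene to a cyclohexa-2,4-dienone.

One bond has to be made, C7-C8, and none has to be broken. What are the two ends of that new bond? C7 is the central carbon of the ketene, bonded to oxygen and to C3. C8 is the methylene end of the vinyl group on C2, and it carries two hydrogens. The open chain of six carbons, C7, C3, C1, C2, C6 and C8, closes to a six-membered ring. And what becomes of the double bonds in the chain? C7-C3 drops to a single bond, C1-C2 drops to a single bond, and C6-C8 drops to a single bond. C3-C1 rises to a double bond, and C2-C6 rises to a double bond. Where is the aryl group? The para-fluorophenyl group is bonded to C2, which in the product stands three bonds from C7 along either arc of the ring.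

All barriers rest on electronic energies from B3LYP-D3(BJ)/def2-SVP; every barrier is taken from the minimum at the reactant end of the path; the structures are the gas-phase ones throughout, and a solvent model is laid on them in single-point calculations. From the gas phase to a conductor-like polarizable continuum model of acetonitrile this step's barrier goes from 6.8 kcal/mol to 6.4 kcal/mol: the change of medium shifts the barrier by -0.4 kcal/mol. Across the 67 steps counted in this class, this change of medium moves the barrier by -0.4 kcal/mol in the median; -0.5 kcal/mol to -0.1 kcal/mol covers eight of ten steps; this step is one of the counted; it lies within that span. As for a further step of this class, take 0.4 kcal/mol off its barrier in the gas phase to estimate the one in the conductor-like model of acetonitrile, the margin being 0.3 kcal/mol, the farthest that the span runs from its median; what the margin covers is the shift's spread among the counted steps, not a model's error; with 0.3 kcal/mol of margin on 0.4 kcal/mol, eight cases of ten share the sign of the shift, while its size runs from -0.5 kcal/mol to -0.1 kcal/mol. Put to this step, the rule gives 6.8 kcal/mol less 0.4 kcal/mol, or 6.4 kcal/mol: to the tenth the barrier computed in the conductor-like model of acetonitrile; without the 0.4 kcal/mol of the rule the gap is 0.4 kcal/mol.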